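`[N-:9]=[N+:6]=[O:3].CO[C:2](C)=[CH2:8]`

The ring in which the bonds change holds five reacting atoms at the saddle point, O3, N6 and N9 of one molecule and C2 and C8 of the other, in the reaction drawn as `[N-:9]=[N+:6]=[O:3].CO[C:2](C)=[CH2:8]>>CO[C@:2]1(C)[N:9]=[N:6][O:3][CH2:8]1`. The step drawn here, read from left to right, is a 1,3-dipolar cycloaddition of nitrous oxide to an alkene. In nitrous oxide, N6 stands in the middle of the chain with a formal plus charge, N9 stands at one end with a formal minus charge, and O3 stands at the other end, double-bonded to N6. The alkene carries a methoxy group and a methyl group on C2, and C8 is its methylene end. Two bonds form: O3-C8 joins the oxygen end of the chain to the methylene end, and N9-C2 joins the nitrogen end to the carbon with the two groups. O3-N6 drops to a single bond, and C8-C2 drops to a single bond. The new ring of the product carries no formal charges, and C2 now bears the methoxy group, the methyl group, N9 and C8, drawn with one definite configuration. Measured from the separated molecules, the two barriers share one level, B3LYP-D3(BJ)/def2-SVP, which also gave geometries and harmonic frequencies; each gas counts as ideal, 1 atm, 298.15 K; in this class two molecules meet at the saddle point. From electronic to Gibbs free energy a barrier adds three changes: zero-point energy, thermal enthalpy, and entropy times minus the temperature. This step has an electronic barrier of 29.4 kcal/mol; in free energy it stands at 41.0 kcal/mol: a correction of +11.6 kcal/mol. By itself the entropy term is +11.7 kcal/mol: two molecules that moved freely are one unit at the saddle point, and that motion is now vibration. A median correction of +12.1 kcal/mol comes from 284 counted steps of the class; the range +11.7 kcal/mol to +12.7 kcal/mol covers four of five; the step told here lies under that range. To estimate a further step of this class, add 12.1 kcal/mol to its electronic barrier and expect to be within 0.6 kcal/mol, as for at least four in five counted steps. 29.4 kcal/mol plus 12.1 kcal/mol makes 41.5 kcal/mol; computed: 41.0 kcal/mol; the gap, 0.5 kcal/mol, lies inside the margin; the margin is the longer of that range's two sides from the median, so a step beyond the end nearer the median can still lie inside it.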